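Student: Which bonds change when this chlorinated sulfur ring opens?

Tutor: Start with what the drawing puts on the reacting atoms in `C[C:7]1=[CH:6][S:1][C@@H:5]1Cl>>C/[C:7]([CH:6]=[S:1])=[CH:5]\Cl`. C5 bears a chlorine and a hydrogen, its ring neighbour C7 bears a methyl group, and C6 bears one hydrogen, while S1 is bonded to C5 and C6 and carries no further group. As drawn, from left to right, this step is a four-electron ring opening of a 2H-thiete. The reactant is a four-membered ring of one sulfur and three carbons, and C5 is its stereocentre as drawn. The ring's one double bond joins C6 and C7. S1-C5 breaks, and this opens the ring. S1-C6 rises to a double bond, C7-C5 rises to a double bond, and C6-C7 drops to a single bond. The product is an open chain with S1 as a terminal atom doubly bonded to C6, and with the chlorine on C5 drawn cis to the methyl group on C7. One level throughout, B3LYP-D3(BJ)/def2-SVP, geometries and harmonic frequencies included; 298.15 K, an ideal gas at 1 atm; in this class one molecule passes through the saddle point; each barrier is taken from the reactant at its lowest located minimum. From electronic to Gibbs free energy a barrier adds three changes: zero-point energy, thermal enthalpy, and entropy times minus the temperature. On this step a correction of -0.9 kcal/mol links the electronic barrier, 18.2 kcal/mol, to the barrier in free energy, 17.3 kcal/mol. Among 106 steps of this class the correction runs from -1.9 kcal/mol to -0.5 kcal/mol in four cases of five, with -1.2 kcal/mol as its median; the step told here lies inside that range. The electronic barrier of a further step, lowered by 1.2 kcal/mol, estimates the barrier in free energy; the margin, 0.7 kcal/mol, was enough for at least four in five counted steps. Here: 18.2 kcal/mol less 1.2 kcal/mol leaves 17.0 kcal/mol, against 17.3 kcal/mol computed: 0.3 kcal/mol apart, inside the margin.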